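`C[C:9](=[CH:7][CH-:5][N+:10](c1ccc(Br)cc1)=[CH2:6])[CH3:1]>>C[C:9](/[CH:7]=[CH:5]\[N:10](c1ccc(Br)cc1)[CH3:6])=[CH2:1]`

`C[C:9](=[CH:7][CH-:5][N+:10](c1ccc([N+](=O)[O-])cc1)=[CH2:6])[CH3:1]>>C[C:9](/[CH:7]=[CH:5]\[N:10](c1ccc([N+](=O)[O-])cc1)[CH3:6])=[CH2:1]`

The pair shown is made of two reactions of a single class: each time, from left to right as drawn, a [1,6] shift of hydrogen from a methyl group, cis to the dipole on the far carbon of the vinyl group, to the methylene end of a vinyl azomethine ylide, giving an N-methyl-1-aminodiene.

The 4-bromophenyl member and the 4-nitrophenyl member share one reacting chain, C1, C9, C7, C5, N10, C6, and one hydrogen, H1, which starts on C1. On the left-hand side of each reaction stands the ylide. N10 bears a positive formal charge and a double bond to the methylene carbon C6, and C5 bears a negative formal charge. C7 is double-bonded to C9, which carries two methyl groups, and one of these is C1. On the right-hand side stands the diene, and N10 and C5 carry no formal charge. The bond H1-C6 is new there, and C6 has become the methyl carbon on N10. The bond H1-C1 is gone, and C1 has become a methylene end. C1-C9 rises to a double bond, and C7-C5 rises to a double bond. C9-C7 drops to a single bond, and N10-C6 drops to a single bond.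

The one group that is changed is the aryl group on N10: a 4-bromophenyl group in the 4-bromophenyl member and a 4-nitrophenyl group in the 4-nitrophenyl member. On both sides of each reaction this ring is attached directly to N10, an atom whose bonds change, and it stands next to C5 and C6. Its bromine or nitro substituent occupies the ring position opposite N10, further off from the reacting chain.

A difference of 1.0 kcal/mol or less is too close to call; above that, the lower reaction energy is the more negative or less positive one; for both members the reaction energy is taken between the reactant and the product, each at its lowest located minimum, right-hand side less left-hand side; neither the kind of energy nor the medium changes: each number is an electronic reaction energy in the gas phase; structures are not part of the comparison: reactants and products are those optimised at B3LYP-D3(BJ)/def2-SVP for both levels.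

At B3LYP-D3(BJ)/def2-SVP, -24.9 kcal/mol is computed as the reaction energy of the 4-bromophenyl member, -28.4 kcal/mol as that of the 4-nitrophenyl member; the difference comes to 3.5 kcal/mol, and the lower value belongs to the 4-nitrophenyl member.

Taken at ωB97M-V/def2-TZVP, the reaction energy is -30.2 kcal/mol in the 4-bromophenyl member's case and -33.2 kcal/mol in the 4-nitrophenyl member's; the 4-nitrophenyl member's reaction energy is the lower of the two, by 3.0 kcal/mol.

Subtracting the 4-bromophenyl member's reaction energy from the 4-nitrophenyl member's gives the energy of a formal exchange: the 4-nitrophenyl member's reaction forwards, the 4-bromophenyl member's backwards.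

The step from B3LYP-D3(BJ)/def2-SVP to ωB97M-V/def2-TZVP changes the reaction energy of the 4-bromophenyl member by -5.3 kcal/mol and that of the 4-nitrophenyl member by -4.8 kcal/mol: the difference goes from -3.5 kcal/mol to -3.0 kcal/mol, a change of 0.5 kcal/mol.

For this class the count runs over 58 pairs, which draw on 63 reactions: a pair's difference changes by a median of 0.6 kcal/mol, against 4.7 kcal/mol for a reaction energy alone, both as sizes; in eight pairs out of ten the change is 1.1 kcal/mol or less; of 51 pairs with a lower member at B3LYP-D3(BJ)/def2-SVP, that member is still the lower at ωB97M-V/def2-TZVP in 48, the other one in none, and the call is too close in 3; the pairs counted for the class include this pair.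

On a further pair from this class, take the difference at ωB97M-V/def2-TZVP to be its value at B3LYP-D3(BJ)/def2-SVP: within 1.1 kcal/mol of that value eight times out of ten; in 48 of the 51 ranked pairs the lower member stays the same; single reaction energies are shifted at least twice as much, 4.7 kcal/mol against 0.6 kcal/mol in the median; what is measured is the change of level, not the error of either level.

In this pair the difference changes by 0.5 kcal/mol, within the rule's 1.1 kcal/mol; and the 4-nitrophenyl member keeps the lower reaction energy from B3LYP-D3(BJ)/def2-SVP to ωB97M-V/def2-TZVP.

How often such an estimate holds was counted on some computed cases of the class; for further cases it may hold less often.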